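I start at the reactant end, where no bond has changed yet. The reaction as drawn is `CC(C)([Si](C)(C)C)[CH:3]=[O+:1][BH3-:5]>>CC(C)([Si](C)(C)C)[CH2:3][O:1][BH2:5]`. As drawn, from left to right, this step is a hydride shift from boron to carbon in the Lewis adduct of a borane and a carbonyl compound.

I read the left side first. O1 carries a formal plus charge and B5 a formal minus charge. O1 is bonded to B5 and doubly bonded to C3. B5 bears three hydrogens, and H5 is the one that moves. C3 bears one hydrogen and one carbon. That carbon carries two methyl groups and a trimethylsilyl group. The silicon stands on that carbon and bears three methyl groups of its own. I have the left side now.

Next I read the right side. C3 bears the former H5 there, which gives it two hydrogens. B5 bears two hydrogens and stays on O1. Neither O1 nor B5 carries a formal charge on this side. C3-O1 drops to a single bond.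

Now I name the changes. H5-C3 forms. B5-H5 breaks. B5 and C3 are both bonded to O1, so H5 moves between two neighbours of O1. The other hydrogens on B5 stay where they are. I keep two questions for the path, and I take them one at a time.

I need my terms in place. The level here is B3LYP-D3(BJ)/def2-SVP in the gas phase and the kind of energy electronic energy, save where another is named; a barrier is measured from the minimum at the reactant end of the path. By bond order is meant the Wiberg bond order in the IAO basis, by charge the IAO charge.

I follow H5 along the path. Where does the transition state lie? 9% of the stretch of the path in which the bonds change lies before the transition state. I look at H5 there, between C3 and B5. 9% of the way along the stretch of the path in which the bonds change the electronic energy at B3LYP-D3(BJ)/def2-SVP in the gas phase lies 14.9 kcal/mol above the minimum at the reactant end of the path; H5-C3 measures 2.05 Å (bond order 0.07), B5-H5 measures 1.25 Å (0.86).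

How high is the barrier? The calculation gives a 14.9 kcal/mol barrier above the minimum at the reactant end of the path, in electronic energy at B3LYP-D3(BJ)/def2-SVP in the gas phase, and beside it stands a 13.2 kcal/mol barrier above the minimum at the reactant end of the path, in electronic energy at ωB97M-V/def2-TZVP//B3LYP-D3(BJ)/def2-SVP in the gas phase.

How far have the two bonds come in bond order at the transition state? At the transition state the two forming and breaking bonds stand, on average, at 9% of their change in bond order; under 40% counts as early and over 60% as late, so it is early; the per cent of the stretch measures something else, the place on the way. The path runs in two stages through a single transition state, with no minimum between them.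

Again I take C3, H5 and B5. 100% of the way along the stretch of the path in which the bonds change the electronic energy at B3LYP-D3(BJ)/def2-SVP in the gas phase lies 8.9 kcal/mol below the minimum at the reactant end of the path; H5-C3 measures 1.12 Å (bond order 0.88), B5-H5 measures 2.03 Å (0.04). At 100% of that stretch the path is not yet at its end: the energy there lies 22.7 kcal/mol above the minimum at the product end of the path. The step has a -31.6 kcal/mol reaction energy between the minima at the two ends of the path, in electronic energy at B3LYP-D3(BJ)/def2-SVP in the gas phase.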